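`CC/[N:5]=[CH:4]/[O:1][C:2](C)=O`

Two bonds are your business here, N5-C2 and O1-C2, in the step `CC/[N:5]=[CH:4]/[O:1][C:2](C)=O>>CC[N:5]([CH:4]=[O:1])[C:2](C)=O`. The step drawn here, read from left to right, is a Mumm rearrangement. What do you have on the left? The molecule `CC/[N:5]=[CH:4]/[O:1][C:2](C)=O` is an open chain: N5 carries an ethyl group and a double bond to C4, a carbon with one hydrogen, and C4 is joined to O1, which carries the acetyl group through C2. And on the right? The molecule `CC[N:5]([CH:4]=[O:1])[C:2](C)=O` is an imide, with a formyl group and an acetyl group on N5. Which bond is new on the product side? N5-C2 forms, between the nitrogen and the acetyl carbon. Which bond is gone? O1-C2 breaks, and O1 ends up with C4 as its only neighbour. What happens between those two atoms? C4-O1 rises to a double bond, and C4-N5 drops to a single bond. What sits at the reacting carbon? You find a methyl group and a carbonyl oxygen on C2. Now look at the chain O1, C4, N5: C2 is bonded to one end of it on the left and to the other end on the right.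

Geometries, harmonic frequencies and energies are all computed at B3LYP-D3(BJ)/def2-SVP in the gas phase; the class is one in which one molecule becomes another; the two reaction energies told here are taken between the reactant and the product, each at its lowest located minimum, as the product side's energy less the reactant side's. The correction of this step is +1.0 kcal/mol: its reaction energy is -18.9 kcal/mol in electronic energy and -17.9 kcal/mol with zero-point energy. Every vibration keeps some energy even at absolute zero, its zero-point energy; the number of molecules stays the same, so no free motion is traded for vibration: the correction comes from vibrations that have grown stiffer or softer. Leaving the class aside and counting all 14,077 computed steps in which one molecule becomes another, none larger than 26 non-hydrogen atoms, the middle one of the corrections is 0.0 kcal/mol; four in five stay between -0.9 kcal/mol and +1.8 kcal/mol; a step of an unknown class can go by its electronic reaction energy alone, give or take 1.8 kcal/mol. In this one class 147 steps are counted: median correction +0.9 kcal/mol, four fifths of them between +0.4 kcal/mol and +1.1 kcal/mol; this step's own correction lies inside that range. To estimate the reaction energy with zero-point energy of a further step of this class, add 0.9 kcal/mol to its electronic reaction energy and allow 0.5 kcal/mol, as far as that range reaches from the median; such a margin covers the correction alone and says nothing of how accurate either reaction energy is. This step by the coarser rule: -18.9 kcal/mol unchanged, against -17.9 kcal/mol from the calculation, a gap of 1.0 kcal/mol, inside that rule's margin of 1.8 kcal/mol. With the class's median instead, -18.9 kcal/mol plus 0.9 kcal/mol makes -18.0 kcal/mol, 0.1 kcal/mol away from the computed -17.9 kcal/mol, inside the class's margin of 0.5 kcal/mol; of the two the class's rule lands nearer.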